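A: Start with what is drawn. The reactant is `C[C:1](C)=[CH:8][N:2]=[O:9]`. C1 carries two methyl groups and is doubly bonded to C8. C8 carries a hydrogen and is singly bonded to N2, and N2 is doubly bonded to O9, the end of the chain.

B: And the product?

A: `CC1(C)C=NO1`, a ring of four atoms as drawn. With the labels the reaction is `C[C:1](C)=[CH:8][N:2]=[O:9]>>C[C:1]1(C)[O:9][N:2]=[CH:8]1`. One bond is new: C1-O9 forms. C1-C8 drops to a single bond, C8-N2 rises to a double bond, and N2-O9 drops to a single bond. The reacting atoms themselves make up a ring of four atoms at the transition state.

B: What would one say from the structures alone?

A: The forecaster reasoned that only one bond forms while the pi system merely relocates, so it expected a single event with no intermediate. The forecaster argued that the closed form should lie above the open chain in energy, so the transition state should come late. The forecaster thought that the loss of conjugation and the twisting of the chain ends would keep the barrier high. It reasoned that the two methyl groups on C1 could ease this somewhat by supporting positive charge there.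

B: Then let us walk the path. What conventions apply?

A: Two of them. For the energies, what follows is electronic energy at B3LYP-D3(BJ)/def2-SVP in the gas phase wherever nothing else is named, with each barrier counted from the minimum at the reactant end of the path. For the bonds, by bond order is meant the Wiberg bond order in the IAO basis.

B: Where do the two chain ends stand at the start of the bond changes?

A: Look at the gap between the dimethyl carbon and the oxygen: at 4% of the stretch of the path in which the bonds change the electronic energy at B3LYP-D3(BJ)/def2-SVP in the gas phase is 25.5 kcal/mol above the minimum at the reactant end of the path, with C1-O9 at 2.37 Å (bond order 0.17).

B: Where is the top?

A: In the calculation the transition state lies at 35% of the stretch of the path in which the bonds change. The summit corresponds to a barrier of 32.8 kcal/mol in electronic energy above the minimum at the reactant end of the path at B3LYP-D3(BJ)/def2-SVP in the gas phase. A single-point energy on the same geometry yields a barrier of 33.0 kcal/mol in electronic energy above the minimum at the reactant end of the path at ωB97M-V/def2-TZVP//B3LYP-D3(BJ)/def2-SVP in the gas phase.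

B: How does the height compare with what was said blind?

A: The blind forecast of 29.0 kcal/mol for the barrier in electronic energy above the minimum at the reactant end of the path at B3LYP-D3(BJ)/def2-SVP in the gas phase lies 3.8 kcal/mol under the calculated value.

B: And the new bond, how far along is it when it reaches its midpoint?

A: By the computed bond orders, C1-O9 is half changed at 40% of the stretch of the path in which the bonds change.

B: That bears on the position of the saddle point.

A: On the position, the blind forecast that the transition state would be late does not hold: judged by how far the bond changes have come, the transition state is central.

B: Now the far end. What does the ring look like when the bond changes are over?

A: Watch the same carbon-oxygen contact again: at 100% of the stretch of the path in which the bonds change the electronic energy at B3LYP-D3(BJ)/def2-SVP in the gas phase is 11.7 kcal/mol above the minimum at the reactant end of the path, with C1-O9 at 1.62 Å (bond order 0.86).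

B: Any pause or intermediate between those points?

A: As to the shape of the path, the blind forecast that the path would run in one stage holds: the path runs in one stage.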